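The groups on the reacting atoms can be read from the step as drawn, `C[c:6]1[n:2][n:11][cH:7][n:10][n:5]1.C[C:1]#[C:9]Br>>C[C@:6]12[N:2]=[N:11][C@H:7]([N:10]=[N:5]1)[C:1](C)=[C:9]2Br`. The ring of `C[c:6]1[n:2][n:11][cH:7][n:10][n:5]1` has six atoms, four of them nitrogen and two of them carbon. C6 carries a methyl group and stands between N2 and N5, and C7 carries a hydrogen and stands between N11 and N10. In `C[C:1]#[C:9]Br`, C1 carries a methyl group and C9 carries a bromine atom. Two bonds form, C6-C9 and C7-C1, so the ring carbon with the methyl group meets the alkyne carbon with the bromine. In the product, C6 and C7 are joined by three bridges of two atoms each: N2-N11, N5-N10 and C9-C1, all three drawn double.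

As drawn, from left to right, this step is a Diels-Alder reaction of an azine with an alkyne.

How high is the barrier of this step? Which number is meant when one speaks of the barrier, and what happens to that figure when the kind of energy, the level of theory or the medium is changed?

Here the level is ωB97M-V/def2-TZVP//B3LYP-D3(BJ)/def2-SVP in the gas phase, energies are told in electronic energy and a barrier is measured from the separated molecules, save where something else is named. The bare electronic energy comes first: the step has a 20.2 kcal/mol barrier in electronic energy above the separated molecules at ωB97M-V/def2-TZVP//B3LYP-D3(BJ)/def2-SVP in the gas phase. The next rung on the ladder gives a 21.5 kcal/mol barrier in electronic energy with zero-point energy above the separated molecules at ωB97M-V/def2-TZVP//B3LYP-D3(BJ)/def2-SVP in the gas phase. Enthalpy comes next, with a 20.6 kcal/mol barrier in enthalpy above the separated molecules at ωB97M-V/def2-TZVP//B3LYP-D3(BJ)/def2-SVP in the gas phase. In free energy, the calculation finds a 35.2 kcal/mol barrier in free energy (harmonic, 1 atm) above the separated molecules at ωB97M-V/def2-TZVP//B3LYP-D3(BJ)/def2-SVP in the gas phase.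

The treatment of low modes after Grimme gives each vibration an entropy between that of a harmonic oscillator and that of a free rotor, closer to the rotor the softer the vibration, and it leaves zero-point energy and enthalpy harmonic. That treatment yields a 34.8 kcal/mol barrier in free energy (low modes after Grimme, 1 atm) above the separated molecules at ωB97M-V/def2-TZVP//B3LYP-D3(BJ)/def2-SVP in the gas phase. The standard state is the remaining choice. A change of standard state brings a 33.3 kcal/mol barrier in free energy (harmonic, 1 M) above the separated molecules at ωB97M-V/def2-TZVP//B3LYP-D3(BJ)/def2-SVP in the gas phase. With both changes in place, the step has a 32.9 kcal/mol barrier in free energy (low modes after Grimme, 1 M) above the separated molecules at ωB97M-V/def2-TZVP//B3LYP-D3(BJ)/def2-SVP in the gas phase.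

The level of theory can be varied on fixed geometries. One set of structures, the saddle point and the minima on both sides as optimised at B3LYP-D3(BJ)/def2-SVP, gives a barrier in electronic energy above the separated molecules in the gas phase of 15.9 kcal/mol at B3LYP-D3(BJ)/def2-SVP, 14.6 kcal/mol at B3LYP-D3(BJ)/6-31G(d), 20.8 kcal/mol at M06-2X/def2-TZVP, 23.3 kcal/mol at ωB97X-D/def2-TZVP and 20.2 kcal/mol at ωB97M-V/def2-TZVP. The level of the geometries then serves as the reference for each shift. With the same functional, in electronic energy in the gas phase, the change from B3LYP-D3(BJ)/def2-SVP to B3LYP-D3(BJ)/6-31G(d)//B3LYP-D3(BJ)/def2-SVP lowers the barrier, counted from the separated molecules, by 1.3 kcal/mol. Among the other functionals, in electronic energy in the gas phase, the change from B3LYP-D3(BJ)/def2-SVP to M06-2X/def2-TZVP//B3LYP-D3(BJ)/def2-SVP raises the barrier, counted from the separated molecules, by 4.9 kcal/mol, and in electronic energy in the gas phase, the change from B3LYP-D3(BJ)/def2-SVP to ωB97X-D/def2-TZVP//B3LYP-D3(BJ)/def2-SVP raises the barrier, counted from the separated molecules, by 7.4 kcal/mol.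

The medium comes last, with two continuum models for each of two solvents. For the first solvent, going from the gas phase to a conductor-like polarizable continuum model of acetonitrile at B3LYP-D3(BJ)/def2-SVP, in electronic energy, moves the barrier, counted from the separated molecules, by 0.4 kcal/mol: the two values count as about the same. Its second model gives this result: going from the gas phase to the SMD (solvation model based on density) continuum model of acetonitrile at B3LYP-D3(BJ)/def2-SVP, in electronic energy, raises the barrier, counted from the separated molecules, by 2.6 kcal/mol. For the other solvent, going from the gas phase to a conductor-like polarizable continuum model of toluene at B3LYP-D3(BJ)/def2-SVP, in electronic energy, moves the barrier, counted from the separated molecules, by 0.3 kcal/mol: the two values count as about the same. Its second model gives this result: going from the gas phase to the SMD (solvation model based on density) continuum model of toluene at B3LYP-D3(BJ)/def2-SVP, in electronic energy, raises the barrier, counted from the separated molecules, by 3.4 kcal/mol.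

Where does the step lead? The step has a reaction energy of -38.2 kcal/mol in electronic energy between the minima at the two ends of the path at ωB97M-V/def2-TZVP//B3LYP-D3(BJ)/def2-SVP in the gas phase. The step has a reaction energy of -35.8 kcal/mol in electronic energy between the minima at the two ends of the path at B3LYP-D3(BJ)/def2-SVP in the gas phase.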